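`O=[S:2]1(=O)[CH2:7][CH:3]=[CH:5][C:8](c2ccoc2)=[CH:6][CH2:1]1`

C7-S2 and C1-S2 are the two bonds that break in `O=[S:2]1(=O)[CH2:7][CH:3]=[CH:5][C:8](c2ccoc2)=[CH:6][CH2:1]1>>O=[S:2]=O.c1cc(/[C:8](=[CH:5]/[CH:3]=[CH2:7])[CH:6]=[CH2:1])co1`.

The step drawn here, read from left to right, is a cheletropic loss of sulfur dioxide from a 2,7-dihydrothiepine 1,1-dioxide to a hexa-1,3,5-triene whose middle double bond is cis along the chain.

What is the starting molecule? `O=[S:2]1(=O)[CH2:7][CH:3]=[CH:5][C:8](c2ccoc2)=[CH:6][CH2:1]1` is a seven-membered ring of S2 and six carbon atoms, read round as S2, C7, C3, C5, C8, C6, C1 and back to S2. S2 carries two oxygen atoms, each by a double bond. C7 and C1 are the methylene groups on either side of S2, with two hydrogens each. C3-C5 and C8-C6 are the two double bonds of the ring. C3, C5 and C6 carry one hydrogen each, and C8 carries a furan ring.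

What leaves? `O=[S:2]=O` is sulfur dioxide: S2 with its two oxygen atoms and no carbon neighbour.

What is new in the carbon chain of `[CH2:7]=[CH:3]/[CH:5]=[C:8](\[CH:6]=[CH2:1])c1ccoc1`? C7-C3 rises to a double bond, C5-C8 rises to a double bond and C6-C1 rises to a double bond, while C3-C5 drops to a single bond and C8-C6 drops to a single bond. C7 and C1 now stand as the two methylene ends of an open chain.

Both barriers count from the reactant at its lowest located minimum, at B3LYP-D3(BJ)/def2-SVP in the gas phase, with geometries and harmonic frequencies of that level; in this class one molecule passes through the saddle point.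

The zero-point energy is the vibrational energy left at absolute zero; the saddle point's share less the starting point's is added to the electronic barrier.

In electronic energy the barrier is 20.1 kcal/mol, with zero-point energy 17.4 kcal/mol: this step's correction comes to -2.7 kcal/mol.

Among 109 steps of this class the correction runs from -3.0 kcal/mol to -2.5 kcal/mol in four cases of five, with -2.7 kcal/mol as its median; the step told here lies inside that range.

On a further step of the class take 2.7 kcal/mol off the electronic barrier and keep a margin of 0.3 kcal/mol: that held in at least four of five counted steps.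

Applied here the rule yields 17.4 kcal/mol, the calculation 17.4 kcal/mol; that leaves 0.0 kcal/mol, which is inside the margin. B3LYP-D3(BJ)/def2-SVP puts this step's electronic barrier too low: on the same geometries ωB97M-V/def2-TZVP gives 37.5 kcal/mol.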